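Given the step `C[C@@H:8]1[CH:9]=[C:7](C(F)(F)F)[CH2:1][C:5]1=[O:6]>>C/[CH:8]=[CH:9]/[C:7](C(F)(F)F)=[CH2:1].[C-:5]#[O+:6]`, which bonds change, how high is the barrier, and where on the path does the transition state lie?

Start with the reactant, `C[C@@H:8]1[CH:9]=[C:7](C(F)(F)F)[CH2:1][C:5]1=[O:6]`. The carbonyl carbon C5 bears O6 and has two carbon neighbours, C8 and C1. C8 carries a methyl group and one hydrogen, and its other ring neighbour is C9. C1 is a bare methylene, and its other ring neighbour is C7. C7 carries the trifluoromethyl group and is joined to C9 by the ring double bond. The ring of the ketone has five atoms, and its double bond lies across the ring from the carbonyl carbon. The products are the diene `C=C(/C=C/C)C(F)(F)F` and carbon monoxide `[C-]#[O+]`.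

Comparing the two sides gives the bonds that change. Two bonds break: C8-C5 and C1-C5. C8-C9 rises to a double bond and C7-C1 rises to a double bond, while C9-C7 drops to a single bond. C5-O6 is drawn double in the ketone and triple in carbon monoxide. The methyl group stays on C8 and the trifluoromethyl group stays on C7, so the chain of C8, C9, C7 and C1 is the carbon skeleton of the diene.

As drawn, from left to right, this step is a cheletropic loss of carbon monoxide from a cyclic ketone to a diene.

From the structures alone one would expect the electrons to move in a single cyclic array through the two breaking sigma bonds and the pi bond. The forecaster concluded that the path would run in one stage with no intermediate. The two breaking bonds were not expected to be equivalent. A methyl group on C8 should stabilize any partial radical or cationic character that develops there as C8-C5 lengthens. The trifluoromethyl group on C7 was thought to disfavor electron deficiency at the neighbouring C1. The forecaster inferred that C8-C5 should change before C1-C5. The forecaster argued that both sigma bonds would have to stretch before C5 could rehybridize and the carbon-oxygen bond could contract. It judged that the transition state would be central. The forecaster reasoned that the conjugated diene and the methyl group would lower the barrier somewhat against an unsubstituted ring. It guessed a single figure for that barrier.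

Two conventions come before the numbers. Unless something else is named, an energy here is an electronic energy at B3LYP-D3(BJ)/def2-SVP in the gas phase, and a barrier is counted from the minimum at the reactant end of the path. By bond order is meant the Wiberg bond order in the IAO basis, by charge the IAO charge.

On the way up the path, the two bonds to C5 are what there is to look at, with their lengths and bond orders. 23% into the stretch of the path in which the bonds change, the electronic energy at B3LYP-D3(BJ)/def2-SVP in the gas phase stands at 32.7 kcal/mol above the minimum at the reactant end of the path; C8-C5 is 1.86 Å long (bond order 0.73), C1-C5 is 1.69 Å long (0.84).

How high is the top of the path? The calculation gives a barrier of 51.5 kcal/mol in electronic energy above the minimum at the reactant end of the path at B3LYP-D3(BJ)/def2-SVP in the gas phase. Beside it stands a barrier of 54.0 kcal/mol in electronic energy above the minimum at the reactant end of the path at ωB97M-V/def2-TZVP//B3LYP-D3(BJ)/def2-SVP in the gas phase. On the height, the blind forecast of 48.0 kcal/mol for the barrier in electronic energy above the minimum at the reactant end of the path at B3LYP-D3(BJ)/def2-SVP in the gas phase came out 3.5 kcal/mol too low.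

Where does the transition state lie? The transition state lies at 54% of the stretch of the path in which the bonds change. The blind forecast that the transition state would be central holds: judged by how far the bond changes have come, the transition state is central. The shape of the path comes next: the forecast that the path would run in one stage holds: along the path the bonds change in one stage.

What of the sequence of the two bonds to C5? C8-C5 is half changed at 46% of the stretch of the path in which the bonds change, and C1-C5 is half changed at 50% of that stretch. The blind forecast that C8-C5 would change before C1-C5 along the path stays open: the calculation does not settle it.

On the other side of the transition state, the same two bonds to C5 are what to look at. 75% into the stretch of the path in which the bonds change, the electronic energy at B3LYP-D3(BJ)/def2-SVP in the gas phase stands at 45.6 kcal/mol above the minimum at the reactant end of the path; C8-C5 is 2.41 Å long (bond order 0.14), C1-C5 is 2.37 Å long (0.16). The point at 75% of that stretch is not the path's end: its energy stands 18.0 kcal/mol above the minimum at the product end of the path. The step has a reaction energy in electronic energy between the minima at the two ends of the path at B3LYP-D3(BJ)/def2-SVP in the gas phase that comes to 27.6 kcal/mol.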